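Look at `C/[CH:7]=[C:9](/O)[CH:6]=[C:5]=O>>C[CH:7]1[C:5](=O)[CH:6]=[C:9]1O`: which bonds among C7, C9, C6 and C5 have to be made, and which broken? A carbon-carbon bond forms, a carbon-carbon single bond becomes a double bond and two carbon-carbon double bonds become single bonds: this step and the other members of its class, steps that start from one molecule, taken from a public data set and computed anew, share this pattern of bonds. In the steps of one class the same bonds change and the same ones share an atom; the members have at most 10 non-hydrogen atoms.

So what does that mean for you, atom by atom? One bond is new: C7-C5 forms. The other three bonds change order: C9-C7 drops to a single bond, C9-C6 rises to a double bond, and C6-C5 drops to a single bond.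

What are you starting from? The reactant is an open chain of five carbons that ends in a ketene: C5 is the central ketene carbon, doubly bonded to oxygen and to C6. C6 carries one hydrogen. C9 carries a hydroxyl group, and C7 carries a methyl group and one hydrogen. As drawn, the methyl group and the hydroxyl group stand on opposite sides of the C9-C7 double bond.

What do the reacting atoms do at the saddle point? There, C7, C5, C6 and C9 form a ring of four atoms.

And the product? It is a cyclobutenone, a four-membered carbon ring: C5 is now a ring ketone carbon, C7 a saturated ring carbon with its methyl group and hydrogen, and C9, with its hydroxyl group, is doubly bonded to C6 within the ring.

Geometries from B3LYP-D3(BJ)/def2-SVP; on them electronic energies in the gas phase, barriers from the minimum at the reactant end of the path. This step's barrier is 25.6 kcal/mol at M06-2X/def2-TZVP and 24.1 kcal/mol at ωB97M-V/def2-TZVP: it moves by -1.5 kcal/mol. The 388 steps of its class computed alike show -1.5 kcal/mol in the median for that change, eight of ten between -1.9 kcal/mol and -1.1 kcal/mol: this step lies inside that span. What carries over to a next step computed alike is the barrier at M06-2X/def2-TZVP plus the class's median, with an allowance of 0.4 kcal/mol, as an estimate of the barrier at ωB97M-V/def2-TZVP: eight of ten or more of the counted steps lay inside. With nothing added this step's barriers at M06-2X/def2-TZVP and at ωB97M-V/def2-TZVP lie 1.5 kcal/mol apart; once the median is added the distance is 0.0 kcal/mol (the sum: 24.1 kcal/mol): within the allowance. This step is one of the 388 steps counted.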